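`c1ccc([CH:2]=[N+:8]=[N-:6])cc1.C1CC[C:3](=[S:5])CC1`

Let us start at the whiteboard with the ring of five atoms in which the bonds change, C2, N8, N6, C3 and S5, and write the whole step out: `c1ccc([CH:2]=[N+:8]=[N-:6])cc1.C1CC[C:3](=[S:5])CC1>>c1ccc([C@@H:2]2[N:8]=[N:6][C:3]3(CCCCC3)[S:5]2)cc1`.

As drawn, from left to right, this step is a 1,3-dipolar cycloaddition of a diazo compound to a thiocarbonyl group.

Let us read the left side. C2 carries the phenyl ring and is bonded to N8, and N8 is bonded to N6, the end of the chain. The formal charges are plus on N8 and minus on N6. In the other molecule, C3 belongs to a six-membered carbon ring and is double-bonded to S5.

Now the right side. C2-S5 is a new bond, and N6-C3 is a new bond. C2-N8 drops to a single bond, and S5-C3 drops to a single bond. C3 now stands in two rings.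

So there is one saddle point between these two sides, and we want to say how high it is. But what do we mean by its height? Which kind of energy do we quote, and where does each kind place the same structure?

We begin by fixing our terms: unless something else is named, an energy here is an electronic energy at ωB97M-V/def2-TZVP on geometries from B3LYP-D3(BJ)/def2-SVP in the gas phase, and a barrier is counted from the separated molecules.

For the bare saddle point, the calculation arrives at a barrier in electronic energy above the separated molecules at ωB97M-V/def2-TZVP//B3LYP-D3(BJ)/def2-SVP in the gas phase that comes to 5.5 kcal/mol.

Let us go through the kinds of energy one at a time, starting with the vibrations at their zero point. That term brings us to a barrier in electronic energy with zero-point energy above the separated molecules at ωB97M-V/def2-TZVP//B3LYP-D3(BJ)/def2-SVP in the gas phase that comes to 6.5 kcal/mol.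

What about enthalpy? Here we write down a barrier in enthalpy above the separated molecules at ωB97M-V/def2-TZVP//B3LYP-D3(BJ)/def2-SVP in the gas phase that comes to 6.2 kcal/mol.

Next, the quantity that most of us mean when we speak of a barrier. The free energy of activation is the difference in Gibbs free energy between the saddle point and the separated reactants, at a chosen temperature and standard state.

With every mode treated as harmonic, our board now carries a barrier in free energy (harmonic, 1 atm) above the separated molecules at ωB97M-V/def2-TZVP//B3LYP-D3(BJ)/def2-SVP in the gas phase that comes to 19.4 kcal/mol.

We can also ask what the same shift looks like at the geometry level: going from electronic energy to free energy (harmonic, 1 atm) at B3LYP-D3(BJ)/def2-SVP in the gas phase raises the barrier, counted from the separated molecules, by 13.9 kcal/mol.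

The low modes are our next choice, and they bring us to a barrier in free energy (low modes after Grimme, 1 atm) above the separated molecules at ωB97M-V/def2-TZVP//B3LYP-D3(BJ)/def2-SVP in the gas phase that comes to 20.6 kcal/mol.

The standard state remains to be changed. With harmonic modes we now have a barrier in free energy (harmonic, 1 M) above the separated molecules at ωB97M-V/def2-TZVP//B3LYP-D3(BJ)/def2-SVP in the gas phase that comes to 17.5 kcal/mol.

With the low modes treated as before, the entry reads as a barrier in free energy (low modes after Grimme, 1 M) above the separated molecules at ωB97M-V/def2-TZVP//B3LYP-D3(BJ)/def2-SVP in the gas phase that comes to 18.7 kcal/mol.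

Where does the step lead?

The path has a reaction energy in electronic energy between the minima at the two ends of the path at B3LYP-D3(BJ)/def2-SVP in the gas phase that comes to -21.2 kcal/mol.

It also has a reaction energy in electronic energy between the minima at the two ends of the path at ωB97M-V/def2-TZVP//B3LYP-D3(BJ)/def2-SVP in the gas phase that comes to -29.4 kcal/mol.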